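Notes to self on the isoxazoline ring closure. What the forecaster could see: the two drawn reactants, the drawn product, the list of bonds that change, and the level and medium asked about. What it could not see: any computed length, bond order, charge or energy. The whole step is `CC(C)[C:5]#[N+:2][O-:7].C[C:9](C)=[CH2:3]>>CC(C)[C:5]1=[N:2][O:7][C:9](C)(C)[CH2:3]1`. For naming, partner A is `CC(C)[C:5]#[N+:2][O-:7]`, which bears N2, C5 and O7, and partner B is `[CH2:3]=[C:9](C)C`, which bears C3 and C9. Reading the drawings: C5 carries an isopropyl group, C9 carries two methyl groups, C3 is a methylene end. C5-C3 forms and O7-C9 forms, and the product is a ring of five atoms holding C5, N2, O7, C9 and C3. Nothing is lost from either molecule on the way.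

The forecast, shortened. The forecaster reasoned that the carbon end of the three-atom unit would be its more reactive terminus. It expected the contact of that end with the unsubstituted methylene carbon to be the tighter of the two at the saddle point. The contact of the oxygen with the carbon bearing two methyl groups should, it thought, still be the longer one. On the barrier, the forecaster argued that the nearly linear three-atom unit would need only moderate bending and that the alkene would need little reshaping. It expected the alkene's methyl groups to take something off the barrier and the substituents around the carbon-oxygen contact to put something back on. On the position of the saddle point, the forecaster reasoned that trading two pi bonds for two sigma bonds should release a lot of energy, so the saddle point would come early.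

Now the computed side, geometry to begin with. The optimised saddle point has C5-C3 measuring 2.21 Å at the transition state. The forecast of 2.15 Å for C5-C3 came out 0.06 Å too short, which counts as a hit. For the other contact, the same structure has O7-C9 measuring 2.42 Å. On that distance, the forecast of 2.45 Å for O7-C9 came out 0.03 Å too long, which counts as a hit. For reference, the finished ring shows C5-C3 measuring 1.51 Å at the product end of the path and O7-C9 measuring 1.47 Å.

How far along are the bonds? A convention is needed for this: by bond order is meant the Wiberg bond order in the IAO basis, by charge the IAO charge, at B3LYP-D3(BJ)/def2-SVP. With that settled, C5-C3 has made 29% of its change in bond order at the transition state, and O7-C9 has made 20% of its change in bond order. Pooled, the two forming bonds have made 25% of their change in bond order on average. Within the old pi systems I note a bond order of 2.12 for C5-N2 and a bond order of 1.63 for C3-C9. Where the saddle point sits on the path: the blind forecast that the transition state would be early holds: the saddle point is early. Also worth writing down that the path runs in one stage.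

Then the energies, and their convention goes here: barriers are counted from the complex of the two partners; unless something else is named they are given in electronic energy, in the gas phase, at ωB97M-V/def2-TZVP//B3LYP-D3(BJ)/def2-SVP. The end-to-end change comes out as a reaction energy of -45.7 kcal/mol in electronic energy between the minima at the two ends of the path at ωB97M-V/def2-TZVP//B3LYP-D3(BJ)/def2-SVP in the gas phase. What does it cost to reshape each molecule into its form at the saddle point? Here the electronic distortion energy of partner B at B3LYP-D3(BJ)/def2-SVP in the gas phase, 4.6 kcal/mol, is smaller than that of partner A, 17.5 kcal/mol. Set against these costs stands an electronic interaction energy of -13.6 kcal/mol between the two distorted partners at the transition state at B3LYP-D3(BJ)/def2-SVP in the gas phase. Other functionals on the same geometries are worth a glance: the calculation has a 16.2 kcal/mol barrier in electronic energy above the complex of the two partners at PBE0-D3(BJ)/def2-TZVP//B3LYP-D3(BJ)/def2-SVP in the gas phase. One more gives a 21.1 kcal/mol barrier in electronic energy above the complex of the two partners at M06-2X/def2-TZVP//B3LYP-D3(BJ)/def2-SVP in the gas phase. The reference value for these notes is an 18.6 kcal/mol barrier in electronic energy above the complex of the two partners at ωB97M-V/def2-TZVP//B3LYP-D3(BJ)/def2-SVP in the gas phase. The blind forecast of 11.0 kcal/mol for the barrier in electronic energy above the complex of the two partners at ωB97M-V/def2-TZVP//B3LYP-D3(BJ)/def2-SVP in the gas phase came out 7.6 kcal/mol too low.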